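On seeing the structures, the forecaster thought of a shift in which the cyanate group bridges the two ends of the allyl unit. The reactant is `COc1cccc(/[CH:1]=[CH:6]/[CH2:8][O:3][C:9]#[N:5])c1` and the product is `COc1cccc([C@@H:1]([CH:6]=[CH2:8])[N:5]=[C:9]=[O:3])c1`. As drawn, O3-C8 breaks and N5-C1 forms. C1, C6, C8, O3, C9 and N5 are the reacting atoms, and they close a ring of six atoms at the saddle point.

What did the forecaster make of this ring? The forecaster reasoned that the cyanate would leave readily as a fragment with partial negative charge, and it reasoned that the allyl part would take up partial positive charge. C1 carries the methoxy-substituted aryl ring. The forecaster argued that this ring should spread the developing positive charge at C1, so that bond breaking could run ahead of bond making. It therefore expected a stretched oxygen-carbon bond and a nitrogen-carbon contact that would still be long. The forecaster judged the isocyanate to be a strong driving force, so the step should release energy. From that the forecaster inferred that the transition state would lie early on the path and that the barrier would stay below that of an all-carbon rearrangement of this kind.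

What has to be known to test any of this? The geometry of the saddle point comes up at once. How long is the contact from nitrogen to the benzylic carbon there? The optimised saddle point has N5-C1 measuring 2.53 Å at the transition state, against N5-C1 measuring 1.45 Å at the product end of the path. On this distance, the blind forecast of 2.25 Å for N5-C1 at the transition state was 0.28 Å too short.

And the bond that is given up? It starts with O3-C8 measuring 1.48 Å at the reactant end of the path, and the saddle point shows O3-C8 measuring 2.12 Å at the transition state. The forecast of 1.95 Å for O3-C8 was 0.17 Å too short.

Lengths alone do not say how much bonding is left, so a second yardstick is needed. For what comes next, the charges are IAO charges and the bond orders are of Wiberg's kind, in the IAO basis, at B3LYP-D3(BJ)/def2-SVP. By that yardstick O3-C8 has covered 67% of the way to its product bond order at the transition state, while N5-C1 has covered 15% of the way to its product bond order. The allyl unit between them shows a bond order of 1.48 for C8-C6 and a bond order of 1.45 for C6-C1. How do the two changes rank against each other along the way? In the calculation, along the path N5-C1 lags behind O3-C8, and the path runs in one stage.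

Where, then, does the saddle point stand between the two minima? One figure bears on that: on average the two forming and breaking bonds stand at 41% of their change in bond order at the transition state. As to its place on the path, the blind forecast that the transition state would be early does not hold: the saddle point is central.

The remaining question is how high the saddle point lies, and a height means nothing until its convention is fixed. Here energies are given in electronic energy at ωB97M-V/def2-TZVP//B3LYP-D3(BJ)/def2-SVP in the gas phase, unless something else is named, and a barrier is counted from the minimum at the reactant end of the path. How much does the answer depend on the method applied to the same geometries? The spread is this: on the geometries optimised at B3LYP-D3(BJ)/def2-SVP, the saddle point's and those of the minima on both sides, the barrier in electronic energy above the minimum at the reactant end of the path in the gas phase comes to 12.4 kcal/mol at B3LYP-D3(BJ)/def2-SVP, 14.0 kcal/mol at B3LYP/6-31G(d), 21.8 kcal/mol at M06-2X/6-31G(d), 17.3 kcal/mol at ωB97X-D/def2-TZVP and 17.6 kcal/mol at ωB97M-V/def2-TZVP. The energy between the two ends is a reaction energy in electronic energy between the minima at the two ends of the path at ωB97M-V/def2-TZVP//B3LYP-D3(BJ)/def2-SVP in the gas phase that comes to -23.6 kcal/mol. The height to be judged is a barrier in electronic energy above the minimum at the reactant end of the path at ωB97M-V/def2-TZVP//B3LYP-D3(BJ)/def2-SVP in the gas phase that comes to 17.6 kcal/mol. Against that figure, the blind forecast of 22.0 kcal/mol for the barrier in electronic energy above the minimum at the reactant end of the path at ωB97M-V/def2-TZVP//B3LYP-D3(BJ)/def2-SVP in the gas phase was 4.4 kcal/mol too high.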